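`CC(C)(C)[C:5]1=[C:6](c2ccco2)[C:3](=[O:1])[C:10](=[O:2])[O:9]1>>CC(C)(C)[C:5]([C:6](c1ccco1)=[C:3]=[O:1])=[O:9].[C-:10]#[O+:2]`

`CC(C)[C:6]1=[C:5](C(C)(C)C)[O:9][C:10](=[O:2])[C:3]1=[O:1]>>CC(C)[C:6]([C:5](C(C)(C)C)=[O:9])=[C:3]=[O:1].[C-:10]#[O+:2]`

The two reactions shown share their class: either one, taken from left to right as drawn, is a loss of carbon monoxide from a furan-2,3-dione to an alpha-oxoketene.

The 2-furyl member and the isopropyl member share one left-hand skeleton: a single molecule built on a five-membered ring of four carbon atoms and one oxygen atom. The ring atoms, in sequence, are O9, C10, C3, C6 and C5, and C5 is bonded back to O9. C10 carries the exocyclic oxygen O2, C3 carries the exocyclic oxygen O1, C5 carries a tert-butyl group, and C6-C5 is the double bond of the ring. The right-hand side of each member holds two molecules: carbon monoxide, made of C10 and O2, and an open chain in which C5 is a ketone carbon bearing O9 and C6, C3 and O1 form the ketene unit. Two bonds are gone on the right: O9-C10 and C10-C3. The right-hand side joins no pair of atoms that stands unjoined on the left. Between atoms bonded on both sides, O9-C5 rises to a double bond, C3-C6 rises to a double bond, and C6-C5 drops to a single bond. C10-O2, double on the left, is triple on the right. The one changed group stands on C6: the 2-furyl member has a furan ring there, bonded through a ring carbon, and the isopropyl member has an isopropyl group. On both sides of each reaction, that group sits directly on C6, an atom whose bonds change, and next to C3 and C5.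

Lower means further towards the negative; at 1.0 kcal/mol or less apart, two reaction energies are too close to call; gas phase and electronic energy are common to the four reaction energies; the four numbers rest on the structures optimised at B3LYP-D3(BJ)/def2-SVP; either member's reaction energy is a difference between the separate, relaxed molecules of the two sides: right-hand side less left-hand side.

The reaction energies at B3LYP-D3(BJ)/def2-SVP are 24.6 kcal/mol (the 2-furyl member) and 20.7 kcal/mol (the isopropyl member): a difference of 3.9 kcal/mol, and the isopropyl member lies lower.

The 2-furyl member has a reaction energy of 17.0 kcal/mol at B3LYP-D3(BJ)/def2-TZVP, the isopropyl member one of 14.0 kcal/mol: a difference of 3.0 kcal/mol, and the isopropyl member lies lower.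

The isopropyl member's reaction energy less the 2-furyl member's equals the energy of an exchange on paper, in which the isopropyl member's reaction runs forwards and the 2-furyl member's backwards.

From B3LYP-D3(BJ)/def2-SVP to B3LYP-D3(BJ)/def2-TZVP, -7.6 kcal/mol is the shift of the 2-furyl member's reaction energy and -6.7 kcal/mol that of the isopropyl member's: the difference goes from -3.9 kcal/mol to -3.0 kcal/mol, a change of 0.9 kcal/mol.

For 345 pairs from 238 reactions of the class, by size, reaction energies shift by 6.5 kcal/mol in the median and differences change by 0.3 kcal/mol; eight in ten differences change by no more than 0.7 kcal/mol; 200 pairs can be ranked at B3LYP-D3(BJ)/def2-SVP, and at B3LYP-D3(BJ)/def2-TZVP the ranking is unchanged in 190, reversed in none and lost, as too close, in 10; this pair was itself counted.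

For a pair of the class that was not counted, take the difference as it stands at B3LYP-D3(BJ)/def2-SVP and use that value at B3LYP-D3(BJ)/def2-TZVP: eight pairs out of ten stay within 0.7 kcal/mol; the ranking is kept in 190 of 200 ranked pairs; one reaction energy alone shifts by 6.5 kcal/mol in the median, at least double the 0.3 kcal/mol of a difference; the accuracy of either level is not what these counts test.

The rule, applied to this pair, misses by 0.9 kcal/mol, outside the 0.7 kcal/mol allowed; at B3LYP-D3(BJ)/def2-SVP as at B3LYP-D3(BJ)/def2-TZVP, the lower reaction energy belongs to the isopropyl member.

How often such an estimate holds was counted on some computed cases of the class; for further cases it may hold less often.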